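The reactant `COC1C[O:8][CH2:4]1` is a four-membered ring made of one oxygen and three carbons. A methoxy group sits on the ring carbon that lies opposite the ring oxygen O8. The reacting carbon C4 is a methylene group of the ring: it is bonded to O8 on one side, to the methoxy-bearing carbon on the other, and it carries the two hydrogens H4a and H4b. The labelled reaction is `COC1C[O:8][CH2:4]1>>CO[C@@H]1C[O+:8]=[C-:4]1.[H][H]`. In the products, C4 has kept its two ring neighbours and holds no hydrogen at all, while H4a and H4b leave as `[H][H]`. The ring product `CO[C@H]1[C-:4]=[O+:8]C1` is drawn with a formal negative charge on C4 and a formal positive charge on O8, and the methoxy group and the other methylene group of the ring are unchanged.

The list of bond changes can be read off these drawings. C4-H4a breaks. C4-H4b breaks. H4a-H4b forms. C4-O8, drawn single in the reactant, rises to a double bond in the drawn product. Both hydrogens come from the same carbon, so the reacting atoms C4, H4a and H4b make up a ring of three atoms at the transition state.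

Several questions remain open. How high is the barrier for expelling both hydrogens from one carbon? Where on the path does the transition state lie? How are the three bond changes spread along the path?

Two conventions are needed for the answers. For the energies, energies are given in electronic energy at B3LYP-D3(BJ)/def2-SVP in the gas phase, unless something else is named, and a barrier is counted from the minimum at the reactant end of the path. For the bonds, by bond order is meant the Wiberg bond order in the IAO basis.

The path is followed from the reactant end, and the things to watch are the two bonds from C4 to hydrogen and the distance between H4a and H4b. The calculation gives a point on the way up: at 22% of the stretch of the path in which the bonds change the electronic energy at B3LYP-D3(BJ)/def2-SVP in the gas phase is 80.3 kcal/mol above the minimum at the reactant end of the path, with H4a-H4b at 1.21 Å (bond order 0.11), C4-H4a at 1.13 Å (0.82), C4-H4b at 1.66 Å (0.71).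

The next thing to look for is the top of the path. According to the calculation, the transition state comes at 41% of the stretch of the path in which the bonds change, and judged by how far the bond changes have come, the transition state is central. The calculation places there a barrier of 88.3 kcal/mol in electronic energy above the minimum at the reactant end of the path at B3LYP-D3(BJ)/def2-SVP in the gas phase. A single-point refinement on the same geometry gives a barrier of 91.7 kcal/mol in electronic energy above the minimum at the reactant end of the path at ωB97M-V/def2-TZVP//B3LYP-D3(BJ)/def2-SVP in the gas phase.

How do the three bond changes stand at this top? The calculation finds that C4-H4a and H4a-H4b are about equally far along at the transition state. As for the course of the whole event, along the path the bonds change in one stage. The midpoint of each change is located as well: C4-H4b is half changed at 40% of the stretch of the path in which the bonds change, C4-H4a is half changed at 46% of that stretch, and H4a-H4b is half changed at 47% of that stretch.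

What remains is the product end of the stretch, where the question is how the hydrogen molecule stands relative to C4 and what energy the pair of products has. The calculation finds that at 100% of the stretch of the path in which the bonds change the electronic energy at B3LYP-D3(BJ)/def2-SVP in the gas phase is 79.9 kcal/mol above the minimum at the reactant end of the path, with H4a-H4b at 0.77 Å (bond order 0.93), C4-H4a at 2.06 Å (0.07), C4-H4b at 2.68 Å (0.05).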